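Question: which bonds change between which atoms in the step that takes this diazo ketone to its products, and how far does the barrier of the step depend on the way it is computed?

The labelled reactant is `C[C@@H:4](c1ccoc1)[C:3](=O)[CH:5]=[N+:2]=[N-:6]`. C4 is a stereocentre and bears a methyl group, a hydrogen and a furan ring, attached at a ring carbon that has no bond to the ring oxygen. C3 is a carbonyl carbon, bonded to C4 on one side and C5 on the other. C5 bears a hydrogen and the diazo group, in which N2 carries the formal positive charge and N6 the formal negative charge. The products as drawn are `C[C@@H:4](c1ccoc1)[CH:5]=[C:3]=O` and `[N:2]#[N:6]`. The step drawn here, read from left to right, is a Wolff rearrangement.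

Two bonds break and one forms. C5-N2 breaks, and the two nitrogens leave as dinitrogen, where N2-N6, drawn as a double bond in the reactant, is a triple bond. C4-C3 breaks, which parts C4 from the carbonyl carbon. C4-C5 is the new bond, and it joins the stereocentre to the carbon that carried the nitrogens. The methyl group, the hydrogen and the furan ring all stay on C4, and the stereo mark at C4 is the same on both sides of the drawing, with C5 in the place of C3. C3-C5 rises to a double bond, and the organic product is a ketene: C3 now bears its oxygen and C5 in two double bonds, and C5 bears C4 and its hydrogen.

Both barriers are electronic energies in the gas phase, counted from the reactant at its lowest located minimum, on geometries from B3LYP-D3(BJ)/def2-SVP. 0.0 kcal/mol: by so much this step's barrier moves from B3LYP/def2-SVP, 42.9 kcal/mol, to B3LYP-D3(BJ)/def2-SVP, 42.9 kcal/mol. In its class, 101 steps computed alike, the same change comes to 0.0 kcal/mol in the median and to between -0.7 kcal/mol and +0.8 kcal/mol in eight of ten: this step lies inside that span. The class's median move, 0.0 kcal/mol, is small: what counts on a next step of this class computed alike is the allowance: the barrier at B3LYP/def2-SVP with the median added came within 0.8 kcal/mol of the barrier at B3LYP-D3(BJ)/def2-SVP in eight of ten or more of these steps. For this step too the sum came within the allowance: 42.9 kcal/mol, 0.0 kcal/mol from its barrier at B3LYP-D3(BJ)/def2-SVP; with nothing added the two barriers lie 0.0 kcal/mol apart; this step is one of the 101 steps counted. With the geometries unchanged, a better level, ωB97M-V/def2-TZVP, gives this step a barrier of 34.9 kcal/mol.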